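Start with what sits on the reacting atoms. In `CC(=O)[N-:5][N+:6](C)=[CH2:4]` N5 carries the negative formal charge and an acetyl group, and it is bonded to N6. N6 carries the positive formal charge and a methyl group, and it is double-bonded to C4, a bare methylene end with two hydrogens. In `CCOC[C:9]#[CH:1]` the triple bond runs between C1 and C9: C1 is the terminal carbon with one hydrogen, and C9 carries the ethoxymethyl group, whose ether oxygen stands one carbon away from C9. The step as drawn: `CC(=O)[N-:5][N+:6](C)=[CH2:4].CCOC[C:9]#[CH:1]>>CCOC[C:9]1=[CH:1][CH2:4][N:6](C)[N:5]1C(C)=O`. The step drawn here, read from left to right, is a 1,3-dipolar cycloaddition of an azomethine imine to an alkyne.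

Reading the drawing: two bonds form, C4-C1 and N5-C9. The labels already say which end meets which: C4 goes to the terminal carbon C1, and N5 goes to C9, the carbon with the ethoxymethyl group. C4-N6 drops to a single bond, and C1-C9, triple in the alkyne, is drawn double in the product. The drawn product has a five-membered ring. Going round it: C9, C1, C4, N6, N5. The acetyl group stays on N5, the methyl group on N6 and the ethoxymethyl group on C9. In `CCOCC1=CCN(C)N1C(C)=O` both nitrogens are drawn without a formal charge.

Now the path. The setting, unless another is named: electronic energy, B3LYP-D3(BJ)/def2-SVP, the gas phase, with a barrier measured from the complex of the two partners. By bond order is meant the Wiberg bond order in the IAO basis.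

Where does the transition state lie? The transition state lies at 33% of the stretch of the path in which the bonds change. Watch C4 with C1, and N5 with C9. Once 33% of the stretch of the path in which the bonds change lies behind, the electronic energy at B3LYP-D3(BJ)/def2-SVP in the gas phase has come to 9.3 kcal/mol above the complex of the two partners; C4-C1 measures 2.16 Å (bond order 0.33), N5-C9 measures 2.42 Å (0.21).

How far have the bond changes come at the transition state? Judged by how far the bond changes have come at the transition state, 26% on average (under 40% early, over 60% late), the transition state is early; the per cent of the stretch says where it lies on the way, which is another measure.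

How high is the climb? The calculation gives a 9.3 kcal/mol barrier at B3LYP-D3(BJ)/def2-SVP in the gas phase, in electronic energy, above the complex of the two partners. Beside it stands a 12.7 kcal/mol barrier at ωB97M-V/def2-TZVP//B3LYP-D3(BJ)/def2-SVP in the gas phase, in electronic energy, above the complex of the two partners.

Do C4-C1 and N5-C9 change together or one after the other? Along the path C4-C1 changes before N5-C9. C4-C1 has made half of its change by 42% of the stretch of the path in which the bonds change, and N5-C9 has made half of its change by 62% of that stretch. The path has a single stage.

Next, the same two pairs of atoms, C4 with C1 and N5 with C9. Once 75% of the stretch of the path in which the bonds change lies behind, the electronic energy at B3LYP-D3(BJ)/def2-SVP in the gas phase has come to 16.6 kcal/mol below the complex of the two partners; C4-C1 measures 1.56 Å (bond order 0.94), N5-C9 measures 1.94 Å (0.68). The path goes on beyond the point at 75% of that stretch: the energy there is still 40.3 kcal/mol above the minimum at the product end of the path. The calculation puts the whole step at a -56.9 kcal/mol reaction energy at B3LYP-D3(BJ)/def2-SVP in the gas phase, in electronic energy, between the minima at the two ends of the path.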